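Notes to self on the epoxide-to-oxetane rearrangement, forecast against calculation.

The forecaster thought of a paired swap of two sigma bonds as soon as it saw the two structures. Before going on, the drawing itself. The reactant is `C[C@H]1O[C@H]1[C@@](C)(N)O`, with labels `C[C@H:2]1O[C@H:7]1[C@@:6](C)(N)[OH:9]`. C2, the ring oxygen and C7 make a three-membered ring. C7 carries C6, and C6 bears a methyl group, an amino group and the hydroxyl oxygen O9. The product is `C[C@H:2]1O[C@@H:7]([OH:9])[C@:6]1(C)N`, a four-membered ring of C2, the ring oxygen, C7 and C6, with O9 now sitting on C7 as a hydroxyl group. To get there, C6-C2 forms and C7-O9 forms, while C7-C2 breaks and C6-O9 breaks.

Now the reasoning toward the guesses. The forecaster reasoned that one small ring is traded for another, so the step should come out close to thermoneutral. It reasoned that the barrier would then be set by the cost of the four-centre arrangement alone. The forecaster argued that changing four bonds at once would be expensive. It thought the nitrogen lone pair could help C6 as O9 departs, and that the ring oxygen could help C7 as O9 arrives. The forecaster judged that, with no solvent to support separated charge, this help would leave the barrier high all the same. From the near-zero reaction energy and the joint motion of all four bonds it inferred that the transition state should sit midway. The forecaster pictured the new carbon-carbon bond as still long there, and it expected the new carbon-oxygen bond to be somewhat shorter than that.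

On to the calculation, geometry to start with. The reacting atoms form a ring of four atoms at the saddle point, which is characterised by a single imaginary frequency of 809i cm-1. The optimised saddle point has C6-C2 at 2.54 Å at the transition state, against C6-C2 at 1.57 Å at the product end of the path. The blind forecast of 2.05 Å for C6-C2 at the transition state is 0.49 Å shorter than the calculated value. The other new bond appears as C7-O9 at 1.84 Å, and it ends as C7-O9 at 1.38 Å at the product end of the path. For this distance, the blind forecast of 1.95 Å for C7-O9 at the transition state is 0.11 Å longer than the calculated value and counts as a hit. The two bonds that go are found as C7-C2 at 1.84 Å and C6-O9 at 2.20 Å.

Next question: which bonds carry the motion across the top? In the imaginary mode, C7-O9 makes up 52% of the stretching of the four forming and breaking bonds in the imaginary mode, and C7-C2 makes up 40% of the stretching of the four forming and breaking bonds in the imaginary mode.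

How far has each bond come? A convention to write down once: charges are IAO charges and bond orders are Wiberg bond orders in the IAO basis, at B3LYP-D3(BJ)/def2-SVP. Going through the four, C6-O9 stands at 85% of its change in bond order at the transition state, and C7-C2 stands at 57% of its change in bond order. On the forming side, C7-O9 stands at 37% of its change in bond order, and C6-C2 stands at 15% of its change in bond order. The spread among them is summarised by a synchronicity of 0.69 at the transition state. Then the mean: on average the four forming and breaking bonds stand at 49% of their change in bond order at the transition state. Regarding where the saddle point sits, the blind forecast that the transition state would be central holds: the transition state is central.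

Charges, always reactant next to saddle point for the same atom. O9 goes from a charge of -0.57 e on O9 at the reactant end of the path to a charge of -0.74 e on O9 at the transition state. C2 goes from a charge of 0.08 e on C2 at the reactant end of the path to a charge of -0.13 e on C2 at the transition state.

Finally the energies. Convention for these: barriers are counted from the minimum at the reactant end of the path; unless something else is named they are given in electronic energy, in the gas phase, at M06-2X/def2-TZVP//B3LYP-D3(BJ)/def2-SVP. Between the two ends the calculation finds a -5.6 kcal/mol reaction energy in electronic energy between the minima at the two ends of the path at M06-2X/def2-TZVP//B3LYP-D3(BJ)/def2-SVP in the gas phase. At this level the step comes out further downhill than the forecaster's guess of close to thermoneutral. The climb to the saddle point is a barrier in electronic energy above the minimum at the reactant end of the path at M06-2X/def2-TZVP//B3LYP-D3(BJ)/def2-SVP in the gas phase that comes to 85.1 kcal/mol. The blind forecast of 43.0 kcal/mol for the barrier in electronic energy above the minimum at the reactant end of the path at M06-2X/def2-TZVP//B3LYP-D3(BJ)/def2-SVP in the gas phase lies 42.1 kcal/mol under the calculated value.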